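The 3-chlorophenyl member: `C[N+:3]([B-:1](F)(F)[CH2:5][C:7](c1cccc(Cl)c1)=[CH2:4])=[CH2:2]>>C[N:3]([B:1](F)F)[CH2:2][CH2:4][C:7](c1cccc(Cl)c1)=[CH2:5]`

The 2-furyl member: `C[N+:3]([B-:1](F)(F)[CH2:5][C:7](c1ccco1)=[CH2:4])=[CH2:2]>>C[N:3]([B:1](F)F)[CH2:2][CH2:4][C:7](c1ccco1)=[CH2:5]`

Read from left to right, both reactions drawn here are of one class: each is a transfer of the allyl group from boron to the imine carbon within the adduct of an allylborane with an imine, over a ring of six, giving an aminoborane.

One group on C7 is the single change: the 3-chlorophenyl member has a benzene ring there, with chlorine meta to the point of attachment, and the 2-furyl member has a five-membered furan ring, joined through the carbon next to the ring oxygen. The rest of the two reactants is identical. B1 carries two fluorines, C5 and N3. N3 carries a methyl group, B1 and a double bond to the methylene carbon C2; formally N3 is positive and B1 negative. From C5 the chain runs to C7, which has a double bond to the terminal methylene carbon C4.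

Bond changes, the same in both members: C4-C2 forms and C5-B1 breaks. N3-C2 drops to a single bond, C4-C7 drops to a single bond, and C7-C5 rises to a double bond.

Position of the varied group: C7 is the middle carbon of the allyl unit and stands in neither the forming bond nor the breaking one. The group is therefore next to the atoms that do: C4, which gains a bond, and C5, which loses one.

Each product is a neutral molecule. N3 has single bonds to its methyl group, B1 and C2, and B1 keeps both fluorines. A two-carbon link, C2 then C4, joins N3 to C7, which holds the varied group and a double bond to the terminal methylene carbon C5.

The zero of both barriers is the reactant at its lowest located minimum; gaps of 1.0 kcal/mol or less are left uncalled; both kinds of energy are computed on one set of geometries, optimised at B3LYP-D3(BJ)/def2-SVP, with the harmonic frequencies from there; the level and the medium stay the same throughout: B3LYP-D3(BJ)/def2-SVP, in the gas phase; a free energy here means 298.15 K and an ideal gas at 1 atm for every molecule.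

In electronic energy, the 3-chlorophenyl member has a barrier of 3.9 kcal/mol and the 2-furyl member one of 3.3 kcal/mol: 0.6 kcal/mol apart, and so too close to call.

The barriers in free energy are 6.1 kcal/mol for the 3-chlorophenyl member and 4.9 kcal/mol for the 2-furyl member, a gap of 1.2 kcal/mol with the 2-furyl member as the lower.

With the change of the kind of energy the 3-chlorophenyl member's barrier moves by +2.2 kcal/mol and the 2-furyl member's by +1.6 kcal/mol; the 2-furyl member's barrier less the 3-chlorophenyl member's makes a gap of -0.6 kcal/mol before the change and of -1.2 kcal/mol after, a move of 0.6 kcal/mol.

Among 182 counted pairs that 134 reactions of the class form, the sizes of the moves have these medians: 1.6 kcal/mol for a barrier, 0.3 kcal/mol for a gap; for eight of ten gaps the move is 0.6 kcal/mol or less; of the 117 pairs whose gap is called in electronic energy, the order in free energy is the same in 106, the reverse in none and too close to call in 11; this pair is among those counted.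

Where a further pair of the class comes in, the gap in electronic energy stands for the gap in free energy, give or take 0.6 kcal/mol in eight cases of ten; the barriers themselves move at least twice as far: 1.6 kcal/mol in the median against 0.3 kcal/mol; none of these numbers says how accurate the harmonic treatment is.

This pair's gap moves by 0.6 kcal/mol, within the allowance of 0.6 kcal/mol; the order of the two is too close to call in electronic energy and called in free energy, with the 2-furyl member the lower.

How often such an estimate holds was counted on some computed cases of the class; for further cases it may hold less often.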